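`CC(=O)[C:1]1=[C:9](C)[C@@H:6]2CC[C@H:8]1[C:7]2=[O:5]>>CC(=O)[C:1]1=[CH:8]CC[CH:6]=[C:9]1C.[C-:7]#[O+:5]`

`CCO[C:1]1=[C:9](C)[C@H:6]2CC[C@@H:8]1[C:7]2=[O:5]>>CCO[C:1]1=[CH:8]CC[CH:6]=[C:9]1C.[C-:7]#[O+:5]`

Each of the two reactions drawn here, read from left to right, is a cheletropic loss of carbon monoxide from a cyclic ketone to a diene.

The single change between the two structures is the group on C1: the acetyl member carries an acetyl group there, and the ethoxy member carries an ethoxy group, attached through its oxygen. Each reactant is a bridged bicyclic ketone, in which a one-carbon carbonyl bridge spans a six-membered carbocycle. C6 and C8 are the bridgehead carbons, and each bears one hydrogen. They are linked on one side by a chain of two methylene groups and on the other by the C1-C9 double bond, and C9 carries a methyl group. C7 is the bridging carbon, double-bonded to O5 and singly bonded to both bridgeheads. In both reactions, C6-C7 and C8-C7 break, and no bond forms between atoms that were previously unbonded. C1-C8 and C6-C9 each rise to a double bond and C7-O5 to a triple bond, while C9-C1 drops to a single bond. C1 neither gains nor loses a neighbour; it stands next to C8, which loses its bond to C7. C7 and O5 leave as carbon monoxide. The other product of each member is a cyclohexadiene with the varied group on C1, an inner carbon of the diene.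

Gaps of 1.0 kcal/mol or less are left uncalled; the kind of energy and the level stay the same throughout: electronic energy, at B3LYP-D3(BJ)/def2-SVP; a barrier means, for both members, the height above the reactant at its lowest located minimum; one set of geometries, from the gas phase, serves both media. In the gas phase one finds a barrier of 35.8 kcal/mol for the acetyl member and of 34.1 kcal/mol for the ethoxy member; between the two lies a gap of 1.7 kcal/mol, the ethoxy member being the lower. In a conductor-like polarizable continuum model of acetonitrile, the acetyl member has a barrier of 37.7 kcal/mol and the ethoxy member one of 35.9 kcal/mol, a gap of 1.8 kcal/mol with the ethoxy member as the lower. From the gas phase to the conductor-like model of acetonitrile the acetyl member's barrier moves by +1.9 kcal/mol and the ethoxy member's by +1.8 kcal/mol; the ethoxy member's barrier less the acetyl member's makes a gap of -1.7 kcal/mol before the change and of -1.8 kcal/mol after, a move of 0.1 kcal/mol. With 320 pairs of 264 reactions of this class counted, 2.0 kcal/mol is the median size of a barrier's move and 0.3 kcal/mol that of a gap's; eight of ten gaps move by 0.6 kcal/mol or less; where the gap is called in the gas phase, in 131 pairs, the order holds in the conductor-like model of acetonitrile in 116, turns in none and is too close to call in 15; this pair is among those counted. When a further pair of the class is taken up, carry the gap over from the gas phase to the conductor-like model of acetonitrile unchanged and allow 0.6 kcal/mol, which covers eight cases of ten; against a gap's 0.3 kcal/mol, a barrier's own median move is 2.0 kcal/mol: twice as much or more; these numbers are on the change of medium alone, not on how true the continuum model is. For this pair the gap's move is 0.1 kcal/mol: within the 0.6 kcal/mol that covers eight cases of ten; and the order stands: the lower barrier is the ethoxy member's in the gas phase and in the conductor-like model of acetonitrile.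

How often such an estimate holds was counted on some computed cases of the class; for further cases it may hold less often.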